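Question: for the step `C[S:3]Cc1c(F)c(F)c(F)c(F)c1F.COC(=O)[CH2:6][Br:5]>>COC(=O)[CH2:6][S@@+:3](C)Cc1c(F)c(F)c(F)c(F)c1F.[Br-:5]`, how high is the barrier, how long are the two changing bonds at the transition state, and where on the path does that transition state stand?

The forecaster's first thought on seeing the structures was that the sulfur would be a moderate nucleophile, weakened by the benzyl group with its fluorinated ring. As drawn, from left to right, this step is a bimolecular alkylation of a sulfide by an alkyl halide to a sulfonium salt. Partner A is `C[S:3]Cc1c(F)c(F)c(F)c(F)c1F`, which bears S3, and partner B is `COC(=O)[CH2:6][Br:5]`, which bears Br5 and C6. Read from the drawing, S3 in partner A carries a methyl group and a methylene group, and that methylene group is joined to a ring of six carbons bearing five fluorine atoms. In partner B, C6 is a methylene carbon that stands between Br5 and the carbonyl carbon of a methyl ester. S3-C6 forms and C6-Br5 breaks, so S3 ends up with three carbon substituents and a formal positive charge, and Br5 leaves as bromide with a formal negative charge.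

The forecaster reasoned that partner B would be well activated, since the ester carbonyl beside C6 should stabilise the charge spread over the attacking and leaving groups. Bromide should also be a good leaving group. The forecaster thought that the medium should tolerate the separation of charge into a sulfonium and a bromide. It expected the free-energy barrier to carry an added cost on top of the electronic one, since two molecules would have to come together and lose translational freedom. For the geometry, the forecaster expected C6-Br5 to be stretched past its normal length at the transition state. It expected S3-C6 to remain long there, beyond its equilibrium length. The forecaster judged that the transition state would be central. The ester activation and the good leaving group should keep it near the middle.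

The height of the barrier is the thing to settle next. What follows is free energy (low modes after Grimme, 1 M) at ωB97M-V/def2-TZVP on geometries from B3LYP-D3(BJ)/ma-def2-SVP (with p functions on hydrogen) in a conductor-like polarizable continuum model of acetonitrile wherever nothing else is named, with each barrier counted from the separated molecules; the geometries were optimised in that medium too. The path has a single stage, and its saddle point has a single imaginary frequency of 406i cm-1. The climb to that point is stated at the geometry level as an 8.8 kcal/mol barrier in electronic energy above the separated molecules at B3LYP-D3(BJ)/ma-def2-SVP (with p functions on hydrogen) in a conductor-like polarizable continuum model of acetonitrile. Turning to free energy, on the geometries optimised at B3LYP-D3(BJ)/ma-def2-SVP (with p functions on hydrogen), the saddle point's and those of the minima on both sides, the barrier in free energy (low modes after Grimme, 1 M) above the separated molecules in a conductor-like polarizable continuum model of acetonitrile comes to 21.4 kcal/mol at B3LYP-D3(BJ)/ma-def2-SVP (with p functions on hydrogen), 21.8 kcal/mol at B3LYP-D3(BJ)/def2-TZVP, 29.4 kcal/mol at M06-2X/def2-TZVP, 30.9 kcal/mol at ωB97X-D/def2-TZVP and 29.4 kcal/mol at ωB97M-V/def2-TZVP. The blind forecast of 21.0 kcal/mol for the barrier in free energy (low modes after Grimme, 1 M) above the separated molecules at ωB97M-V/def2-TZVP//B3LYP-D3(BJ)/ma-def2-SVP (with p functions on hydrogen) in a conductor-like polarizable continuum model of acetonitrile came out 8.4 kcal/mol too low.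

The two sides of the step differ by a 5.5 kcal/mol reaction energy in free energy (low modes after Grimme, 1 M) between the separate, relaxed molecules of the two sides at ωB97M-V/def2-TZVP//B3LYP-D3(BJ)/ma-def2-SVP (with p functions on hydrogen) in a conductor-like polarizable continuum model of acetonitrile. The cost of reaching the saddle point divides between the two molecules: the electronic distortion energy of partner A at B3LYP-D3(BJ)/ma-def2-SVP (with p functions on hydrogen) in a conductor-like polarizable continuum model of acetonitrile, 1.9 kcal/mol, is smaller than that of partner B, 25.1 kcal/mol. Once distorted, the partners meet with an electronic interaction energy of -18.1 kcal/mol between the two distorted partners at the transition state at B3LYP-D3(BJ)/ma-def2-SVP (with p functions on hydrogen) in a conductor-like polarizable continuum model of acetonitrile.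

Next comes the geometry of the saddle point, beginning with the bond that breaks. It starts with a C6-Br5 distance of 1.98 Å at the reactant end of the path and stands with a C6-Br5 distance of 2.51 Å at the transition state. The forecast of 2.48 Å for C6-Br5 came out 0.03 Å too short, which counts as a hit. The new bond shows an S3-C6 distance of 2.41 Å, on the way to an S3-C6 distance of 1.82 Å at the product end of the path. The blind forecast of 2.45 Å for S3-C6 at the transition state came out 0.04 Å too long, which counts as a hit. The three reacting atoms are arranged with an angle S3-C6-Br5 of 175° at the transition state.

The last question is how far each bond has come at that point, and how the charge has moved. Bond orders are Wiberg bond orders in the IAO basis and charges are IAO charges, at B3LYP-D3(BJ)/ma-def2-SVP (with p functions on hydrogen). The optimised saddle point has an S3-C6 bond order of 0.42 at the transition state beside a C6-Br5 bond order of 0.43. The sulfur atom starts with 0.07 e on S3 at the reactant end of the path and reaches 0.34 e on S3 at the transition state. The bromine atom starts with -0.08 e on Br5 at the reactant end of the path and reaches -0.56 e on Br5 at the transition state. Counted by molecule, partner A has given up 0.42 e of charge at the transition state, and partner B has taken up 0.42 e of charge at the transition state. The motion across the saddle point has its own division: S3-C6 makes up 55% of the stretching of the two forming and breaking bonds in the imaginary mode, and C6-Br5 makes up 45% of the stretching of the two forming and breaking bonds in the imaginary mode. In terms of progress, S3-C6 stands at 43% of its change in bond order at the transition state, and C6-Br5 stands at 55% of its change in bond order. On average the two forming and breaking bonds stand at 49% of their change in bond order, with a synchronicity of 0.87 at the transition state. The blind forecast that the transition state would be central holds: the saddle point is central.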